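The question is which bonds have to be made and broken in the step `Fc1c(F)c(F)c([C:4]#[N+:8][N-:5][C:1]2=[C:6]([CH3:9])CCC2)c(F)c1F>>Fc1c(F)c(F)c(/[CH:4]=[N:8]/[N:5]=[C:1]2/CCC[C:6]2=[CH2:9])c(F)c1F`, and what stands at the reacting atoms on each side.

H9-C4 has to form and H9-C9 has to break, as H9 passes from C9 to C4. As drawn, from left to right, this step is a [1,6] shift of hydrogen from a methyl group, cis to the dipole on the far carbon of the vinyl group, to the nitrile carbon of an N-vinyl nitrile imine, giving an azine. This shift is one of two rival steps of this nitrile imine, and this calculation does not show it to beat the other, ring closure to a 4H-pyrazole.

On the left stands the nitrile imine. Its nitrile carbon, C4, carries a pentafluorophenyl ring and no hydrogen, and a triple bond joins it to N8, which bears a formal positive charge. N8 is bonded to N5, which bears a formal negative charge, and N5 is bonded to C1. C1 belongs to a carbocycle and is joined by a double bond to C6, the ring carbon that holds the methyl group C9. The carbocycle has five members, three of them methylene groups. H9 is one of the three hydrogens on C9.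

On the right stands the azine, a neutral molecule with no formal charges. C4 carries the former H9 beside the pentafluorophenyl ring, and N8-C4 is drawn as a double bond. C1-N5 rises to a double bond, C6-C1 drops to a single bond, and C9-C6 rises to a double bond. C9 is a methylene end with two hydrogens, attached to the ring at C6.

Electronic energies in the gas phase are used throughout; both levels are run on one set of geometries, from B3LYP-D3(BJ)/def2-SVP; reaction energies are differences between the reactant and the product, each at its lowest located minimum. For this step the calculation gives a reaction energy of -19.7 kcal/mol at B3LYP-D3(BJ)/def2-SVP and of -26.3 kcal/mol at ωB97M-V/def2-TZVP, a shift of -6.6 kcal/mol. Among the 99 steps counted for this class, the median shift is -7.2 kcal/mol and eight of ten fall between -8.6 kcal/mol and -5.9 kcal/mol; among those counted, this step lies inside that span. Given a further step of the class, its reaction energy at B3LYP-D3(BJ)/def2-SVP less 7.2 kcal/mol stands for the one at ωB97M-V/def2-TZVP, give or take 1.4 kcal/mol (how far that span reaches from its median); such a margin covers the move from one level to the other and says nothing of the error left at the second. Worked on this step, -19.7 kcal/mol less 7.2 kcal/mol makes -26.9 kcal/mol; at ωB97M-V/def2-TZVP the calculation gives -26.3 kcal/mol, 0.6 kcal/mol away, inside the margin; without the median shift the two values lie 6.6 kcal/mol apart.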